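Six atoms make up the ring in which the bonds change at the saddle point of `Cl[C:8]1=[CH:7]C[CH:5]=[CH:9]1.C1CC([CH:1]=[O:3])C1>>Cl[C:8]1=[CH:9][C@@H:5]2C[C@H:7]1[O:3][C@H:1]2C1CCC1`: C5, C9, C8, C7, O3 and C1.

As drawn, from left to right, this step is a hetero-Diels-Alder reaction of a diene with a heterodienophile.

Which bonds change within that ring? The diene `Cl[C:8]1=[CH:7]C[CH:5]=[CH:9]1` is a five-membered ring with C7 and C5 as the two ends of its diene, and C8, which bears the chlorine, and C9 lie between them. In `[O:3]=[CH:1]C1CCC1`, the carbon-oxygen double bond is C1-O3, and C1 carries the cyclobutyl group. C5-C1 and C7-O3 form. C1-O3, C5-C9 and C8-C7 each drop to a single bond, and C9-C8 rises to a double bond. The product is `ClC1=C[C@@H]2C[C@H]1O[C@H]2C1CCC1`.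

Where were the structures found? The exo saddle point and the minima on both sides were optimised at B3LYP-D3(BJ)/def2-SVP in gas phase. The energies at M06-2X/def2-TZVP and PBE0-D3(BJ)/def2-SVP are single points on those geometries.

How high is the barrier at each of these levels? Unless the sentence names something else, read every energy as electronic energy at B3LYP-D3(BJ)/def2-SVP in the gas phase and every barrier as measured from the separated molecules. The geometry's own level places the step at a 19.0 kcal/mol barrier at B3LYP-D3(BJ)/def2-SVP in the gas phase, in electronic energy, above the separated molecules. The first single point yields a 23.3 kcal/mol barrier at M06-2X/def2-TZVP//B3LYP-D3(BJ)/def2-SVP in the gas phase, in electronic energy, above the separated molecules. The second brings a 15.9 kcal/mol barrier at PBE0-D3(BJ)/def2-SVP//B3LYP-D3(BJ)/def2-SVP in the gas phase, in electronic energy, above the separated molecules.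

What separates the two sides of the step, the reactants and the bicyclic product? The geometry's own level assigns a -9.7 kcal/mol reaction energy at B3LYP-D3(BJ)/def2-SVP in the gas phase, in electronic energy, between the separate, relaxed molecules of the two sides. On the same minima, the first single point yields a -10.4 kcal/mol reaction energy at M06-2X/def2-TZVP//B3LYP-D3(BJ)/def2-SVP in the gas phase, in electronic energy, between the separate, relaxed molecules of the two sides. The second brings a -18.3 kcal/mol reaction energy at PBE0-D3(BJ)/def2-SVP//B3LYP-D3(BJ)/def2-SVP in the gas phase, in electronic energy, between the separate, relaxed molecules of the two sides.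

How far does each single-point barrier lie from the barrier at the geometry's own level? With B3LYP-D3(BJ)/def2-SVP as the reference, M06-2X/def2-TZVP//B3LYP-D3(BJ)/def2-SVP gives a barrier, counted from the separated molecules, that is 4.3 kcal/mol higher, in electronic energy in the gas phase. In the same way, with B3LYP-D3(BJ)/def2-SVP as the reference, PBE0-D3(BJ)/def2-SVP//B3LYP-D3(BJ)/def2-SVP gives a barrier, counted from the separated molecules, that is 3.1 kcal/mol lower, in electronic energy in the gas phase.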